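The two reactions share one partner, `C[C:3](=[O:5])[CH:2]=[C:1]=[O:9]`, in which C3 carries a methyl group and the carbonyl oxygen O5, C2 links C3 to C1, and C1 is the ketene carbon bonded to O9. The first alkyne enters in `C[C:3](=[O:5])[CH:2]=[C:1]=[O:9].FC(F)(F)[C:10]#[CH:4]>>C[c:3]1[o:5][cH:4][c:10](C(F)(F)F)[c:1](=[O:9])[cH:2]1`, where a trifluoromethyl group sits on C10 and C4 bears one hydrogen. The second enters in `C[C:3](=[O:5])[CH:2]=[C:1]=[O:9].COC[C:10]#[CH:4]>>COC[c:10]1[c:1](=[O:9])[cH:2][c:3](C)[o:5][cH:4]1`, where a methoxymethyl group occupies the same position on C10. Two bonds form in each reaction, C1-C10 and O5-C4. Each product holds a six-membered ring. The varied group therefore stands directly on an atom that receives a new bond, and C4 lies next to it.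

The forecaster reasoned that the ketene side would draw electron density from the filled orbital of the alkyne. It reasoned that the barrier would depend mainly on how readily the alkyne gives up that density. The forecaster expected the methoxymethyl alkyne to act like a simple alkyl alkyne, but was probably mistaken in taking C10 for the nucleophilic end, which in such an alkyne is usually the terminal carbon, C4. The forecaster reasoned that the trifluoromethyl group would pull electron density out of the triple bond and, probably mistakenly, that this would leave C10 the less nucleophilic end, which with such a group is usually the far carbon, C4. It expected the size of that group at C10 to push its barrier up as well. The forecaster expected the methoxymethyl member to have the lower barrier by a definite gap.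

Energies are given in electronic energy at ωB97M-V/def2-TZVP//B3LYP-D3(BJ)/def2-SVP in the gas phase, unless something else is named, and a barrier is counted from the separated molecules. As to the order of the two members, the blind forecast that the methoxymethyl member would have the lower barrier does not hold: the barrier in electronic energy above the separated molecules at ωB97M-V/def2-TZVP//B3LYP-D3(BJ)/def2-SVP in the gas phase for the trifluoromethyl member, 21.4 kcal/mol, is lower than that for the methoxymethyl member, 22.8 kcal/mol. The blind forecast of 4.0 kcal/mol for the gap by which the methoxymethyl member would lie below the other, both barriers taken in electronic energy above the separated molecules at ωB97M-V/def2-TZVP//B3LYP-D3(BJ)/def2-SVP in the gas phase, came out 5.4 kcal/mol too large. Set side by side, the barrier in electronic energy above the separated molecules at ωB97M-V/def2-TZVP//B3LYP-D3(BJ)/def2-SVP in the gas phase of the methoxymethyl member lies 1.4 kcal/mol above that of the trifluoromethyl member. A second pair of barriers stands beside these: the barrier in electronic energy above the separated molecules at B3LYP-D3(BJ)/def2-SVP in the gas phase for the trifluoromethyl member, 13.8 kcal/mol, and that for the methoxymethyl member, 14.1 kcal/mol, are about the same.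

The transition states come next. By bond order is meant the Wiberg bond order in the IAO basis, by charge the IAO charge, at B3LYP-D3(BJ)/def2-SVP. The transition state is early in both members. The two members are about the same in the mean share of their change in bond order that the two forming bonds have made and the charge on O5, all at the transition state.

The forming bonds can then be taken singly. C1-C10 ends on the atom that holds the varied group, and O5-C4 ends on its neighbour C4. C1-C10 and O5-C4 are about equally far along at the transition state of the trifluoromethyl member. Across the pair, the synchronicity at the transition state of the methoxymethyl member, 0.71, is smaller than that at the transition state of the trifluoromethyl member, 1.00.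

The charges begin at the substituted carbon, where the charge on C10 at the transition state of the trifluoromethyl member, -0.19 e, is more negative than that at the transition state of the methoxymethyl member, -0.12 e. At C1, the other end of that forming bond, the charge on C1 at the transition state of the methoxymethyl member, 0.43 e, is more negative than that at the transition state of the trifluoromethyl member, 0.46 e. The step ends at the two products, and there the reaction energy in electronic energy between the separate, relaxed molecules of the two sides at ωB97M-V/def2-TZVP//B3LYP-D3(BJ)/def2-SVP in the gas phase for the trifluoromethyl member, -61.8 kcal/mol, is lower than that for the methoxymethyl member, -59.8 kcal/mol. There remains C4, the alkyne carbon with the hydrogen: the charge on C4 at the transition state of the methoxymethyl member, -0.07 e, is more negative than that at the transition state of the trifluoromethyl member, -0.01 e.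

Does the charge on C4 go along with the barrier in this pair?

In this pair the lower barrier in electronic energy above the separated molecules at ωB97M-V/def2-TZVP//B3LYP-D3(BJ)/def2-SVP in the gas phase goes with the less negative charge on C4 at the transition state.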